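`C1COC([C@H:9]([CH:3]=[CH2:6])[O:2][C:7]#[N:1])O1>>C1COC(/[CH:9]=[CH:3]/[CH2:6][N:1]=[C:7]=[O:2])O1` Of the two bonds that change hands in this rearrangement, the one between the cyanate oxygen and the carbon bearing the dioxolane ring, and the one between the cyanate nitrogen and the terminal vinyl carbon, which has come furthest at the transition state? As drawn, the reactant is an allylic cyanate whose oxygen-bearing carbon carries a vinyl group and a five-membered dioxolane ring, and the product is an allylic isocyanate. N1-C6 forms and O2-C9 breaks. The reacting atoms form a ring of six atoms at the transition state.

Bond by bond, the Wiberg order (IAO basis, at B3LYP-D3(BJ)/def2-SVP) at the reactant end of the path, then at the transition state, then at the product end: N1-C6 0.00, 0.17, 0.97; O2-C9 0.83, 0.34, 0.00; C7-O2 1.18, 1.49, 1.87; C9-C3 1.02, 1.35, 1.92; N1-C7 2.75, 2.41, 1.99; C3-C6 1.96, 1.61, 1.02. O2-C9 joins the cyanate oxygen to the stereocentre next to the dioxolane ring, N1-C6 joins the cyanate nitrogen to the methylene end of the vinyl group, and of the bonds that form or break, O2-C9, which breaks, has come furthest at the transition state, 59% of its change in bond order, and N1-C6, which forms, least, 17%.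

Atom by atom, the IAO charge, at B3LYP-D3(BJ)/def2-SVP, in e at the reactant end of the path, the transition state, the product end: N1 -0.32, -0.39, -0.31; C7 0.30, 0.35, 0.49; O2 -0.30, -0.40, -0.36; C9 0.08, 0.02, -0.16; C3 -0.15, -0.17, -0.14; C6 -0.25, -0.15, -0.12. O2 is the oxygen that stands between the cyano carbon C7 and the allylic carbon C9 in the reactant and becomes the carbonyl oxygen of the isocyanate group; among the labelled atoms O2 has become more negative by 0.10 e on the way to the transition state, more than any other. C6 is the terminal carbon of the vinyl group, which becomes the methylene group bound to nitrogen in the product; the largest shift toward positive charge among the labelled atoms on the way to the transition state is C6's: 0.10 e. About half of the shift in charge on the labelled atoms is done by the transition state. Reactant end of the path, transition state, product end: in that order, the sum of the Wiberg orders of the changing bonds that end at one atom: O2 (O2-C9 and C7-O2): 2.01, 1.83, 1.87, the transition state's neither the lowest nor the highest of the three by as much as 0.10; C6 (N1-C6 and C3-C6): 1.96, 1.78, 1.99, the transition state's the lowest of the three. For the passage of the cyanate group across the allyl unit the calculation gives a barrier in electronic energy above the reactant at its lowest located minimum at ωB97M-V/def2-TZVP//B3LYP-D3(BJ)/def2-SVP in the gas phase that comes to 18.0 kcal/mol.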